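`CC(C)/[N:6]=[CH:3]/[O:8][C:4](C)=O>>CC(C)[N:6]([C:4](C)=O)[CH:3]=[O:8]`

`CC(=O)c1ccc(/[N:6]=[CH:3]/[O:8][C:4](C)=O)cc1>>CC(=O)c1ccc([N:6]([C:4](C)=O)[CH:3]=[O:8])cc1`

As drawn, from left to right, either reaction is a Mumm rearrangement.

The isopropyl member and the 4-acetylphenyl member share one reacting chain, and that chain is the part to read from the drawing. N6 is double-bonded to C3. C3 carries one hydrogen and a single bond to O8, and O8 is joined to C4, the carbonyl carbon of an acetyl group. Each starting material is therefore an imine whose carbon carries an acetoxy group.

Both reactions make the same changes. N6-C4 forms and O8-C4 breaks, so the acetyl group ends up on nitrogen. C3-O8 rises to a double bond and C3-N6 drops to a single bond, which turns C3 into a formyl carbon that keeps its hydrogen.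

The one group that changes is the one on N6, the atom that gains the new bond. In the isopropyl member it is an isopropyl group, attached through its central carbon, which carries two methyl groups. In the 4-acetylphenyl member it is a benzene ring attached through a ring carbon, with a second acetyl group at the ring position opposite N6. That ring acetyl group is drawn alike on both sides of the arrow.

Each product is an imide. N6 carries an acetyl group, a formyl group and the group it started with, isopropyl in one product and 4-acetylphenyl in the other.

The zero of both barriers is the reactant at its lowest located minimum; no structure is optimised anew in the solvent model: the geometries are the gas-phase ones; two barriers that lie 1.0 kcal/mol or less apart count as too close to call; electronic energy and the level B3LYP-D3(BJ)/def2-SVP apply to every barrier here.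

The barriers in the gas phase are 23.5 kcal/mol for the isopropyl member and 22.3 kcal/mol for the 4-acetylphenyl member: the 4-acetylphenyl member has the lower barrier, by 1.2 kcal/mol.

The isopropyl member comes to a barrier of 23.1 kcal/mol in a conductor-like polarizable continuum model of toluene, the 4-acetylphenyl member to one of 22.1 kcal/mol: 1.0 kcal/mol apart, and so too close to call.

From the gas phase to the conductor-like model of toluene the isopropyl member's barrier moves by -0.4 kcal/mol and the 4-acetylphenyl member's by -0.2 kcal/mol: the gap (the 4-acetylphenyl member's barrier less the isopropyl member's) goes from -1.2 kcal/mol to -1.0 kcal/mol and so moves by 0.2 kcal/mol.

For the 141 pairs counted in this class, which 117 reactions make up, by size, the median move is 0.3 kcal/mol for a barrier and 0.3 kcal/mol for a gap, and eight gaps of ten move by 0.5 kcal/mol or less; 74 of the pairs have a gap that is called in the gas phase: in the conductor-like model of toluene the order is kept in 65 of these, turned round in none and too close to call in 9; this pair is one of those counted.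

Where a further pair of the class comes in, the gap in the conductor-like model of toluene is usually found within 0.5 kcal/mol of the gap in the gas phase; the barriers themselves move no further in this class: 0.3 kcal/mol in the median against 0.3 kcal/mol; the 0.5 kcal/mol comes from the spread of the gaps' moves and says nothing of the error of the continuum model.

This pair's gap moves by 0.2 kcal/mol, within the allowance of 0.5 kcal/mol; the order of the two is called in the gas phase and too close to call in the conductor-like model of toluene.

How often such an estimate holds was counted on some computed cases of the class; for further cases it may hold less often.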